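The forecaster could see the two drawn reactants, the drawn product and the list of bonds that change; it could see no energy, no distance and no bond order. Partner A is `CO[c:8]1[cH:3][cH:6]o[cH:4]1`, which bears C3, C4, C6 and C8, and partner B is `[CH2:2]=[CH:5][N+](=O)[O-]`, which bears C2 and C5. Partner A is a five-membered ring of four carbon atoms and one oxygen atom, and it carries a methoxy group on C8. In that ring C4 stands between C8 and the ring oxygen, and C6 stands between C3 and the ring oxygen. Partner B is a two-carbon alkene whose C5 bears the nitro group, while C2 is the unsubstituted methylene end. In the product `CO[C:8]1=[CH:3][C@@H:6]2[CH2:2][C@H:5]([N+](=O)[O-])[C@H:4]1O2` the ring oxygen has become a bridge. C6-C2 forms and C4-C5 forms. Among the drawn multiple bonds, C6-C3 drops to a single bond, C8-C4 drops to a single bond and C2-C5 drops to a single bond. C3-C8 rises to a double bond. The reacting atoms form a ring of six atoms at the saddle point, in the endo arrangement.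

From these structures the forecaster reasoned that the nitro group would polarise the alkene and leave C2 as its most electrophilic carbon. It reasoned that the methoxy group would make C4 the most nucleophilic end of partner A, with C6 expected to be less so. The forecaster judged that the given pairing would not join the strongest nucleophilic site to the strongest electrophilic one. It therefore expected the alkene to decide the pattern, so that the bond to C2 should be the more developed and the bond to the nitro-bearing C5 should trail it. On the barrier, the forecaster argued that the ring stabilisation given up by partner A would keep the climb from being very small. The methoxy group was expected to bring it down, and the mismatched pairing was expected to push it up again. The forecaster thought that the driving force would be limited, and it expected a saddle point on the reactant side with long forming bonds.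

The geometry of the optimised saddle point comes next, beginning with the methylene end of partner B. There the structure has a C6-C2 distance of 1.94 Å at the transition state. Against that value, the forecast of 2.12 Å for C6-C2 was 0.18 Å too long. The bond at the nitro-bearing carbon is still open, with a C4-C5 distance of 2.47 Å. The forecast of 2.55 Å for C4-C5 was 0.08 Å too long, which counts as a hit. The path closes with a C6-C2 distance of 1.57 Å at the product end of the path and a C4-C5 distance of 1.58 Å. The saddle point is characterised by a single imaginary frequency of 460i cm-1, and of the stretching of the two forming bonds in the imaginary mode, C6-C2 makes up 82%.

How far the electrons have moved is a separate question from the distances. For what follows, bond orders are Wiberg bond orders in the IAO basis and charges are IAO charges, at B3LYP-D3(BJ)/def2-SVP. At the saddle point, the bond order of C6-C2 at the transition state, 0.53, is larger than that of C4-C5, 0.25. Within partner A the calculation finds a bond order of 1.43 for C3-C8 at the transition state, a bond order of 1.25 for C6-C3 and a bond order of 1.28 for C8-C4. The alkene of partner B retains a bond order of 1.38 for C2-C5. Expressed as progress, C6-C2 stands at 54% of its change in bond order, whereas C4-C5 stands at 26% of its change in bond order. For the pair as a whole, the two forming bonds have made 40% of their change in bond order on average. As to where the saddle point lies along the path, the blind forecast that the transition state would be early holds: this is an early transition state.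

The frontier orbitals of the separate partners show which direction of electron flow is open: the gap from the HOMO of partner B to the LUMO of partner A at B3LYP-D3(BJ)/def2-SVP, 8.5 eV, is larger than the gap from the HOMO of partner A to the LUMO of partner B at B3LYP-D3(BJ)/def2-SVP, 3.1 eV.

The energies remain. Throughout, energies are given in electronic energy at M06-2X/def2-TZVP//B3LYP-D3(BJ)/def2-SVP in the gas phase, unless something else is named, and a barrier is counted from the separated molecules. The product side is reached with a reaction energy in electronic energy between the separate, relaxed molecules of the two sides at M06-2X/def2-TZVP//B3LYP-D3(BJ)/def2-SVP in the gas phase that comes to -20.0 kcal/mol. A continuum description of the surroundings was also tried: going from the gas phase to the SMD (solvation model based on density) continuum model of acetonitrile at B3LYP-D3(BJ)/def2-SVP, in electronic energy, moves the barrier, counted from the separated molecules, by 0.4 kcal/mol, which counts as about the same. The choice of functional and basis set is tested on the same geometries, and with the saddle point and the minima on both sides kept as optimised at B3LYP-D3(BJ)/def2-SVP, the barrier in electronic energy above the separated molecules in the gas phase comes to 6.0 kcal/mol at B3LYP-D3(BJ)/def2-SVP, 14.1 kcal/mol at B3LYP/6-31G(d), 7.1 kcal/mol at M06-2X/6-31G(d), 3.1 kcal/mol at PBE0-D3(BJ)/def2-SVP and 11.3 kcal/mol at M06-2X/def2-TZVP. On the height of the climb, the blind forecast of 15.0 kcal/mol for the barrier in electronic energy above the separated molecules at M06-2X/def2-TZVP//B3LYP-D3(BJ)/def2-SVP in the gas phase was 3.7 kcal/mol too high.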